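Begin with the drawing and trust nothing else: `CO/[CH:7]=[CH:6]/CCC/[CH:1]=[CH:4]/[C:3](Cl)=[CH2:8]>>CO[C@@H:7]1[CH2:8][C:3](Cl)=[CH:4][C@@H:1]2CCC[C@H:6]21`. A methoxy group sits on C7, at one end of the double bond C7-C6. A chlorine sits on C3, which is double-bonded to the methylene end C8 and single-bonded to C4. C4 is in turn double-bonded to C1. A chain of three methylene carbons links C1 to C6.

As drawn, from left to right, this step is an intramolecular Diels-Alder reaction.

Two bonds form, C8-C7 and C1-C6. C3-C4 rises to a double bond, while C8-C3, C4-C1 and C7-C6 each drop to a single bond. The drawn product holds a six-membered ring fused to a five-membered ring.

What might one expect from these structures alone? The forecaster reasoned that both new bonds would form through a single cyclic transition state with no intermediate. The forecaster judged that the methoxy group on C7 and the chlorine on C3 would pair the partners badly for the usual electronic sense, and that the tether would force a twisted approach. The forecaster thought these two points should push the barrier up. It reasoned that the tether should also pull the barrier down somewhat by holding the partners near each other. The forecaster argued that C6 would be the nucleophilic end of its double bond and that the tether would pin C1 and C6 close. It concluded that C1-C6 would run ahead while C8-C7 would close later on the same slope. It concluded that the transition state would be central, with one bond advanced and the other still long.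

Now to the calculation, and to C8-C7 and C1-C6 along its path. What follows is electronic energy at B3LYP-D3(BJ)/def2-SVP in the gas phase, with each barrier counted from the minimum at the reactant end of the path, wherever nothing else is named. The bond orders are of Wiberg's kind, in the IAO basis.

How many stages does the path run in? The blind forecast that the path would run in one stage holds: the path runs in one stage.

Where does the transition state lie? The transition state lies at 44% of the stretch of the path in which the bonds change.

And what do C8-C7 and C1-C6 look like there? 44% of the way along the stretch of the path in which the bonds change, the electronic energy at B3LYP-D3(BJ)/def2-SVP in the gas phase lies 26.5 kcal/mol above the minimum at the reactant end of the path; C8-C7 measures 2.31 Å (bond order 0.34), C1-C6 measures 2.15 Å (0.41).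

As to the standing of that saddle point, the blind forecast that the transition state would be central does not hold: at the transition state the two forming bonds stand, on average, at 38% of their change in bond order; under 40% counts as early and over 60% as late, so it is early; the per cent of the stretch measures something else, the place on the way.

Do C1-C6 and C8-C7 change together or one after the other? C1-C6 has made half of its change by 50% of the stretch of the path in which the bonds change, and C8-C7 has made half of its change by 54% of that stretch.

The blind forecast that C1-C6 would change before C8-C7 along the path has the numbers leaning in its favour: they put C1-C6 ahead, though not by enough on every measure for a firm call.

How high is the climb, then? One figure from the calculation is a 31.6 kcal/mol barrier above the minimum at the reactant end of the path, in electronic energy at ωB97M-V/def2-TZVP//B3LYP-D3(BJ)/def2-SVP in the gas phase. Beside it stands a 26.5 kcal/mol barrier above the minimum at the reactant end of the path, in electronic energy at B3LYP-D3(BJ)/def2-SVP in the gas phase.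

The blind forecast of 27.0 kcal/mol for the barrier in electronic energy above the minimum at the reactant end of the path at B3LYP-D3(BJ)/def2-SVP in the gas phase lies 0.5 kcal/mol over the calculated value and counts as a hit.

Where do C8-C7 and C1-C6 stand towards the close of the stretch? 97% of the way along the stretch of the path in which the bonds change, the electronic energy at B3LYP-D3(BJ)/def2-SVP in the gas phase lies 11.1 kcal/mol below the minimum at the reactant end of the path; C8-C7 measures 1.74 Å (bond order 0.89), C1-C6 measures 1.64 Å (0.92).

The point at 97% of that stretch is not the path's end: its energy stands 15.1 kcal/mol above the minimum at the product end of the path.

The calculation gives a reaction energy that comes to -26.2 kcal/mol between the minima at the two ends of the path, in electronic energy at B3LYP-D3(BJ)/def2-SVP in the gas phase.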